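`O=[C:4]([N:8]=[N+:7]=[N-:9])[c:1]1ccc(C(F)(F)F)cc1`

Start with what sits on the reacting atoms. C4 is a carbonyl carbon: it bears the oxygen, the ring carbon C1 and the nitrogen N8. From N8 an azide chain runs on through N7 to N9, with a formal positive charge on N7 and a formal negative charge on N9. And what sits on C1? It stands in a benzene ring, and the trifluoromethyl group is on the ring carbon opposite C1. None of the atoms C4, N8, N7 or N9 carries a hydrogen. You can read the whole step from the drawing: `O=[C:4]([N:8]=[N+:7]=[N-:9])[c:1]1ccc(C(F)(F)F)cc1>>[N:9]#[N:7].O=[C:4]=[N:8][c:1]1ccc(C(F)(F)F)cc1`. The step drawn here, read from left to right, is a Curtius rearrangement.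

So which bonds change? Take the azide chain. N8-N7 breaks, and the chain is cut in two. Where do N7 and N9 go? They leave as a separate molecule, dinitrogen, and N7-N9 is drawn as a triple bond there, in place of the double bond in the reactant. Now look at the carbonyl carbon. C1-C4 breaks, and the ring is lost from C4. Where does the ring end up? C1-N8 forms, a new bond from the ring carbon to the nitrogen that held the azide chain. C4-N8 rises to a double bond. The new organic product is an isocyanate: C4 now bears two double bonds, one to oxygen and one to N8, and N8 bears C4 and C1. Neither product carries a formal charge. One molecule has become two.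

Gas phase, electronic energies, barriers from the reactant at its lowest located minimum; the geometries come from B3LYP-D3(BJ)/def2-SVP. This step's barrier is 36.1 kcal/mol at M06-2X/def2-TZVP and 31.8 kcal/mol at ωB97M-V/def2-TZVP: it moves by -4.3 kcal/mol. For that change the class's median is -3.8 kcal/mol over 203 steps computed alike; eight of ten lie between -4.3 kcal/mol and -3.4 kcal/mol; this step lies at the lower edge of that span. What to allow for on a next step of this class computed alike: 0.5 kcal/mol around the barrier at M06-2X/def2-TZVP with the class's median added, as in eight of ten or more of these steps. On this step itself 36.1 kcal/mol with the median added gives 32.3 kcal/mol, 0.5 kcal/mol from the 31.8 kcal/mol at ωB97M-V/def2-TZVP: within that allowance.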